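`O=[C:4]1[CH2:9][C@:5](c2ccccn2)(C(F)(F)F)[O:6]1`

C9-C4 and C5-O6 are the two bonds at stake in `O=[C:4]1[CH2:9][C@:5](c2ccccn2)(C(F)(F)F)[O:6]1>>O=[C:4]=[O:6].FC(F)(F)[C:5](c1ccccn1)=[CH2:9]`. The step drawn here, read from left to right, is a loss of carbon dioxide from a beta-lactone ([2+2] cycloreversion to an alkene). The reactant `O=[C:4]1[CH2:9][C@:5](c2ccccn2)(C(F)(F)F)[O:6]1` holds a ring of four atoms, which runs from C4 through C9 and C5 to O6 and back to C4. C4 is the carbonyl carbon of that ring and carries a double-bonded oxygen outside the ring. O6 is the ring oxygen, bonded to C4 and to C5. C9 is a methylene carbon with two hydrogens, and it stands between C4 and C5. C5 bears no hydrogen: beside its two ring bonds it carries a trifluoromethyl group and a pyridine ring, the latter joined through the ring carbon next to the pyridine nitrogen. In the step, C9-C4 breaks and C5-O6 breaks. These two bonds stand opposite each other in the ring, and the two ring bonds that remain stand opposite each other as well. C9-C5 rises to a double bond, and O6-C4 rises to a double bond. No pair of atoms that is unbonded in the reactant becomes bonded in the products. The ring therefore falls apart into two molecules. C4 departs with O6 and the outer oxygen as `O=[C:4]=[O:6]`, carbon dioxide, in which C4 has two neighbours in place of three and is double-bonded to both oxygens. O6, with two neighbours in the reactant, has one in the product. C5 and C9 stay behind in `[CH2:9]=[C:5](c1ccccn1)C(F)(F)F`, an alkene with a methylene end at C9. The two hydrogens on C9 stay where they are, and the trifluoromethyl group and the pyridine ring both remain on C5 from reactant to product. The stereocentre drawn at C5 in the reactant is gone in the alkene, where C5 has three neighbours, one of them C9 across the double bond. Counted from the minimum at the reactant end of the path, the energies are electronic, at B3LYP-D3(BJ)/def2-SVP in the gas phase; how far a bond has come is measured by the share made of its change in Wiberg bond order from end to end of the path. 38.6 kcal/mol is the barrier, -16.2 kcal/mol the reaction energy. The saddle point has C9-C4 at 1.75 Å (bond order 0.58) and C5-O6 at 2.18 Å (bond order 0.17). On the mean the two breaking bonds have come 60% of their way at the saddle point; the 142 steps of its class computed alike show a median of 59%, eight of ten between 57% and 60%: this step lies at the upper edge of that span, within a point of its end. Up to a reaction energy of -14.7 kcal/mol, their median, these steps make up the more downhill half, with saddle points at a median of 59%; the other half at 59%: within a point of each other: in this class the two halves do not part; this step is of the more downhill half. Beside two other classes computed alike, from the most downhill on, each with its median reaction energy and the median of how far the bonds have come at its saddle points: a Diels-Alder reaction, 3,848 steps: -34.9 kcal/mol, 35%; this step's class, 142 steps: -14.7 kcal/mol, 59%; a 1,3-dipolar cycloaddition of nitrous oxide to an alkene, 71 steps: +0.9 kcal/mol, 42%. In 0 of every 100 steps of this step's class the bond that stands in C9-C4's place is further along at the saddle point than the one in C5-O6's, in 98 the other way round; in 2 the two are level or no call can be made; in this step C5-O6 is the further along. A next step of this step's class has 2 points to allow for around the class's median: eight of ten or more of its steps keep within that. On the same geometries the more reliable ωB97M-V/def2-TZVP gives this step a barrier of 47.1 kcal/mol. At ωB97M-V/def2-TZVP the median reaction energy for the 1,3-dipolar cycloaddition of nitrous oxide to an alkene would be about -5 kcal/mol in place of +0.9 kcal/mol, so over half of the steps counted for it are downhill, not uphill.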